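Look at this reaction with me: `COC(=O)[C:6]1=[C:2](C(F)(F)F)[O:10][C:7](=[O:5])[C:8]1=[O:3]>>COC(=O)[C:6]([C:2](C(F)(F)F)=[O:10])=[C:8]=[O:3].[C-:7]#[O+:5]`. What sits around the reacting atoms? C6 carries the methyl ester group and C2 the trifluoromethyl group. O10 bridges C2 and C7. C7 and C8 are bonded to each other, C7 bearing O5 as a carbonyl oxygen and C8 bearing O3. The reactant holds a five-membered ring.

As drawn, from left to right, this step is a loss of carbon monoxide from a furan-2,3-dione to an alpha-oxoketene.

What has to change? Two bonds must break, O10-C7 and C7-C8. O10-C2 rises to a double bond, C6-C2 drops to a single bond, C8-C6 rises to a double bond, and C7-O5 rises to a triple bond. C7 leaves with O5 as carbon monoxide.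

Now the open questions. How high is the saddle point on the way there? Is that height a single number, or does it depend on the kind of energy you quote? And from where do you count it?

We need a convention here: barriers are counted from the reactant at its lowest located minimum; unless something else is named they are given in electronic energy, in the gas phase, at ωB97M-V/def2-TZVP//B3LYP-D3(BJ)/def2-SVP. Begin with the bare electronic energy, where the calculation gives the saddle point a barrier in electronic energy above the reactant at its lowest located minimum at ωB97M-V/def2-TZVP//B3LYP-D3(BJ)/def2-SVP in the gas phase that comes to 23.6 kcal/mol. What comes next? With zero-point energy you meet a barrier in electronic energy with zero-point energy above the reactant at its lowest located minimum at ωB97M-V/def2-TZVP//B3LYP-D3(BJ)/def2-SVP in the gas phase that comes to 21.0 kcal/mol. Enthalpy brings you to a barrier in enthalpy above the reactant at its lowest located minimum at ωB97M-V/def2-TZVP//B3LYP-D3(BJ)/def2-SVP in the gas phase that comes to 21.6 kcal/mol. On the smaller basis, you can follow the same step directly: going from electronic energy to enthalpy at B3LYP-D3(BJ)/def2-SVP in the gas phase lowers the barrier, counted from the reactant at its lowest located minimum, by 2.0 kcal/mol.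

One quantity enters a rate expression: the thermodynamic cost, at a given temperature, of bringing the molecules up to the saddle point. For this step the calculation finds a barrier in free energy (harmonic, 1 atm) above the reactant at its lowest located minimum at ωB97M-V/def2-TZVP//B3LYP-D3(BJ)/def2-SVP in the gas phase that comes to 20.7 kcal/mol. Treat the low modes after Grimme and you arrive at a barrier in free energy (low modes after Grimme, 1 atm) above the reactant at its lowest located minimum at ωB97M-V/def2-TZVP//B3LYP-D3(BJ)/def2-SVP in the gas phase that comes to 20.6 kcal/mol. Now change the standard state. The harmonic treatment then shows a barrier in free energy (harmonic, 1 M) above the reactant at its lowest located minimum at ωB97M-V/def2-TZVP//B3LYP-D3(BJ)/def2-SVP in the gas phase that comes to 20.7 kcal/mol. With the low modes after Grimme as well, you have a barrier in free energy (low modes after Grimme, 1 M) above the reactant at its lowest located minimum at ωB97M-V/def2-TZVP//B3LYP-D3(BJ)/def2-SVP in the gas phase that comes to 20.6 kcal/mol.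

From where is all this counted? Up to now the zero has been the lowest minimum of the reactant. The path also has a minimum at its reactant end, a starting point of its own, and from there you find a barrier in electronic energy above the minimum at the reactant end of the path at ωB97M-V/def2-TZVP//B3LYP-D3(BJ)/def2-SVP in the gas phase that comes to 23.6 kcal/mol.

Where does the step lead? The path shows a 4.1 kcal/mol reaction energy in electronic energy between the minima at the two ends of the path at ωB97M-V/def2-TZVP//B3LYP-D3(BJ)/def2-SVP in the gas phase. The path carries a 10.4 kcal/mol reaction energy in electronic energy between the minima at the two ends of the path at B3LYP-D3(BJ)/def2-SVP in the gas phase.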